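Notes to self, the pair as drawn:

`C/[N:7]=[C:2](C1OCCO1)/[CH:3]=[C:8](/C)[O:9][C:4](C)=O>>C[N:7](/[C:2](C1OCCO1)=[CH:3]\[C:8](C)=[O:9])[C:4](C)=O`

`C/[N:7]=[CH:2]/[CH:3]=[C:8](/C)[O:9][C:4](C)=O>>C[N:7](/[CH:2]=[CH:3]\[C:8](C)=[O:9])[C:4](C)=O`

The two reactions shown share their class: either one, taken from left to right as drawn, is a 1,5-shift of an acyl group from oxygen to nitrogen.

Same in both reactions: a five-atom chain N7, C2, C3, C8, O9, a methyl group on N7, a methyl group on C8, and an acetyl group whose carbonyl carbon is C4. On the left-hand side of each, the chain starts as an imine, with a double bond between N7 and C2. C3 and C8 are double-bonded as well, and O9 stands between C8 and C4 as the ester oxygen of an acetate. On the right-hand side of each, C4 sits on N7, now an amide nitrogen, and O9 is the oxygen of a ketone at C8.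

New on the right: N7-C4 forms. Gone from the left: O9-C4 breaks. Along the chain, N7-C2 drops to a single bond, C2-C3 rises to a double bond, C3-C8 drops to a single bond, and C8-O9 rises to a double bond.

The one group that differs stands on C2. In the 1,3-dioxolan-2-yl member it is a five-membered ring with two oxygens, joined to C2 through the ring carbon between them. In the hydrogen member it is a hydrogen atom. On both sides of both reactions the group is on C2, itself an atom whose bonds change, as an end of N7-C2 and of C2-C3, and next to N7, where the new bond forms.

Neither the level nor the medium changes: each number is a reaction energy at B3LYP-D3(BJ)/def2-SVP in the gas phase; structures are not part of the comparison: reactants and products are those of B3LYP-D3(BJ)/def2-SVP, and so are the harmonic frequencies; right-hand side less left-hand side, taken between the reactant and the product, each at its lowest located minimum: that is either member's reaction energy; lower means further towards the negative; at 1.0 kcal/mol or less apart, two reaction energies are too close to call; a molecule's zero-point-corrected energy takes in, beside the electronic energy, the energy that its harmonic vibrations keep at absolute zero.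

The 1,3-dioxolan-2-yl member has a reaction energy of -10.7 kcal/mol in electronic energy, the hydrogen member one of -9.5 kcal/mol; the 1,3-dioxolan-2-yl member's reaction energy is the lower of the two, by 1.2 kcal/mol.

In the zero-point-corrected energy the 1,3-dioxolan-2-yl member shows a reaction energy of -10.5 kcal/mol, the hydrogen member one of -8.7 kcal/mol: the 1,3-dioxolan-2-yl member is lower in reaction energy by 1.8 kcal/mol.

On paper, the hydrogen member's reaction forwards and the 1,3-dioxolan-2-yl member's backwards add up to an exchange, whose energy is the hydrogen member's reaction energy less the 1,3-dioxolan-2-yl member's.

The shifts from electronic energy to the zero-point-corrected energy are +0.2 kcal/mol (the 1,3-dioxolan-2-yl member) and +0.8 kcal/mol (the hydrogen member); the difference reads +1.2 kcal/mol in electronic energy and +1.8 kcal/mol in the zero-point-corrected energy and so changes by 0.6 kcal/mol.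

Within the class (169 counted pairs from 148 reactions), a pair's difference changes by a median of 0.2 kcal/mol, against 0.8 kcal/mol for a reaction energy alone, both as sizes; in eight pairs out of ten the change is 0.4 kcal/mol or less; of 108 pairs with a lower member in electronic energy, that member is still the lower in the zero-point-corrected energy in 103, the other one in none, and the call is too close in 5; this pair was itself counted for the class.

Looking ahead to the next pair of this class, the difference in the zero-point-corrected energy can be put equal to the one in electronic energy, a rule that is off by 0.4 kcal/mol or less eight times out of ten; the lower member stays the lower in 103 of 108 pairs that can be ranked; for a single reaction energy the median shift is 0.8 kcal/mol: at least twice a difference's 0.2 kcal/mol; what is measured is the change of the kind of energy, not the error of the harmonic treatment.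

In this pair the difference changes by 0.6 kcal/mol, outside the rule's 0.4 kcal/mol; and the 1,3-dioxolan-2-yl member keeps the lower reaction energy from electronic energy to the zero-point-corrected energy.

How often such an estimate holds was counted on some computed cases of the class; for further cases it may hold less often.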